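`C[C:7](=[CH2:6])[C:2](F)=[CH2:1].C[CH:5]=[O:3]`

What does exchanging the methyl group on C5 for a cyclopropyl group do to the ring-forming step between the diene `[CH2:6]=[C:7](C)[C:2](=[CH2:1])F` and a carbonyl partner?

Six atoms make up the ring in which the bonds change: C1, C2, C7 and C6 of the diene, and C5 and O3 of the carbonyl partner. Two bonds form, C6-C5 and C1-O3, and these close the ring. C5-O3 drops to a single bond, C6-C7 drops to a single bond, C2-C1 drops to a single bond, and C7-C2 rises to a double bond.

The diene is the same in both reactions, with its fluorine on C2 and its methyl group on C7. The methyl member takes `C[CH:5]=[O:3]` as its partner, and the cyclopropyl member takes `[O:3]=[CH:5]C1CC1`. The varied group stands directly on C5, a reacting atom that gains a bond. The cyclopropyl group carries a ring of three carbons of its own, and none of its bonds changes in the reaction as drawn.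

Two things are open. What happens to the barrier when the group on C5 is exchanged? What happens at the transition state and at the end of the step?

Unless something else is named, an energy here is an electronic energy at ωB97M-V/def2-TZVP on geometries from B3LYP-D3(BJ)/def2-SVP in the gas phase, and a barrier is counted from the separated molecules. For the barrier, from the methyl member to the cyclopropyl member the barrier in electronic energy above the separated molecules at ωB97M-V/def2-TZVP//B3LYP-D3(BJ)/def2-SVP in the gas phase goes up by 1.6 kcal/mol, from 28.9 kcal/mol to 30.5 kcal/mol.

What does each transition state look like? In each member the reacting atoms form a ring of six atoms, and the arrangement is endo. By bond order is meant the Wiberg bond order in the IAO basis, by charge the IAO charge, at B3LYP-D3(BJ)/def2-SVP. The group stands on C5. The bond to ask about next is C6-C5, and then C1-O3 on the opposite side of the ring. Which of these two new bonds has come further in each member? At the transition state of the methyl member, C1-O3 is less advanced than C6-C5. In the other member, at the transition state of the cyclopropyl member, C1-O3 is less advanced than C6-C5.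

Where on the path does each saddle point stand? The transition state is central in both members. How do the two members compare in bond progress and in the charges on the ring atoms? The two members are about the same in the share of its change in bond order that C6-C5 has made, the share of its change in bond order that C1-O3 has made, the charge on C6, the charge on C1, the charge on C5 and the charge on O3, all at the transition state.

Where does the step end? In the products `C[C:7]1=[C:2](F)[CH2:1][O:3][C@H:5](C)[CH2:6]1` and `C[C:7]1=[C:2](F)[CH2:1][O:3][C@@H:5](C2CC2)[CH2:6]1`, C1 is bonded to O3, C5 is bonded to C6, and the ring double bond lies between C7 and C2. For the energy of this end point, the reaction energy in electronic energy between the separate, relaxed molecules of the two sides at ωB97M-V/def2-TZVP//B3LYP-D3(BJ)/def2-SVP in the gas phase for the cyclopropyl member, -23.6 kcal/mol, is higher than that for the methyl member, -26.3 kcal/mol.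

How do the two barriers stand at the level that supplied the geometries? There, the barrier in electronic energy above the separated molecules at B3LYP-D3(BJ)/def2-SVP in the gas phase for the cyclopropyl member, 25.4 kcal/mol, is higher than that for the methyl member, 23.1 kcal/mol.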